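`C1C[C@H:9]([OH:3])[CH2:7]O1`

The ring in which the bonds change holds four reacting atoms at the saddle point, O3, H3, C7 and C9, in the step drawn as `C1C[C@H:9]([OH:3])[CH2:7]O1>>C(C[CH:9]=[O:3])O[CH3:7]`. What changes in this step is this: a carbon-hydrogen bond forms, a carbon-carbon bond breaks, a hydrogen-oxygen bond breaks and a carbon-oxygen single bond becomes a double bond; the class of this step holds steps that start from one molecule, taken from two public data sets and computed anew, that share one pattern of such changes with it. For the class it counts which bonds change and which of them share an atom, nothing else in the molecule; no member has more than 10 non-hydrogen atoms. The reactant is a saturated five-membered ring of one oxygen and four carbons. C9 is the one stereocentre of the molecule as drawn: it bears a hydrogen and the hydroxyl group, whose oxygen O3 lies outside the ring and carries H3, the one hydrogen on oxygen in the molecule. C7 is the methylene carbon next to C9, and its other ring neighbour is the ring oxygen. Two unlabelled methylene carbons link C9 to that oxygen along the other side of the ring. The O3-H3 bond breaks and the C7-H3 bond forms, passing H3 from oxygen to carbon. The C9-C7 bond breaks, and this opens the ring. O3-C9 rises to a double bond. The product is an open chain with a new methyl group and a new aldehyde group: C7 bears three hydrogens and stays on the former ring oxygen, while C9 bears O3 as its carbonyl oxygen and has lost its stereocentre.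

The two barriers told here count from the minimum at the reactant end of the path; in this class one molecule passes through the saddle point; all at B3LYP-D3(BJ)/def2-SVP in the gas phase, the geometries and harmonic frequencies too. A barrier with zero-point energy is the electronic barrier plus the change in the energy that vibrations retain at absolute zero. This step's barrier is 84.2 kcal/mol in electronic energy and 79.3 kcal/mol with zero-point energy: a correction of -4.9 kcal/mol. -4.9 kcal/mol is the median correction over 191 of the class's steps, and -5.7 kcal/mol to -3.9 kcal/mol holds four in five of them; the step told here lies inside that range. With only the electronic barrier of a further step in hand: take off 4.9 kcal/mol, keep 1.0 kcal/mol as margin; at least four of five counted steps lay inside. Applied here the rule yields 79.3 kcal/mol, the calculation 79.3 kcal/mol; that leaves 0.0 kcal/mol, which is inside the margin.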